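`Clc1ccc[n:1]c1.Clc1ccc([C:2](=[O:6])[O:5][OH:9])cc1`

Barrier notes, for later. N1 is the ring nitrogen of a pyridine, and a chlorine sits on the ring carbon next but one to it. In the other molecule, C2 has a double bond to O6 and a single bond to O5, O5 is joined to O9, and O9 bears H9. A chlorine stands para to C2 on the benzene ring.

The step as drawn: `Clc1ccc[n:1]c1.Clc1ccc([C:2](=[O:6])[O:5][OH:9])cc1>>Clc1ccc[n+:1]([O-:9])c1.Clc1ccc([C:2]([OH:6])=[O:5])cc1`.

The step drawn here, read from left to right, is an oxidation of a pyridine at nitrogen to its N-oxide by a peracid.

Two bonds form, N1-O9 and H9-O6, and two break, O9-H9 and O9-O5. C2-O6 drops to a single bond and O5-C2 rises to a double bond.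

The forecaster reasoned that the lone pair of N1 would attack O9. It expected the chlorine on the pyridine ring to make N1 a somewhat weaker nucleophile, which would raise the barrier a little. The chlorine on the benzoyl side should make the peroxide oxygen more electrophilic and the departing acid a better leaving group, which should lower the barrier. The forecaster judged that these two effects would largely offset. The barrier should then land in the range for peracids acting on good heteroatom nucleophiles. The forecaster reasoned that the overall energy would come from trading a weak oxygen-oxygen single bond for a strong polar nitrogen-oxygen bond. That exchange should run clearly downhill, by roughly the difference between the two bond strengths.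

Now for the energies. Unless something else is named, barriers are counted from the separated molecules and given in electronic energy, in the gas phase, at ωB97M-V/def2-TZVP//B3LYP-D3(BJ)/def2-SVP.

The calculation places the saddle point at a barrier of 22.1 kcal/mol in electronic energy above the separated molecules at ωB97M-V/def2-TZVP//B3LYP-D3(BJ)/def2-SVP in the gas phase. On that climb, the blind forecast of 16.0 kcal/mol for the barrier in electronic energy above the separated molecules at ωB97M-V/def2-TZVP//B3LYP-D3(BJ)/def2-SVP in the gas phase turned out 6.1 kcal/mol too low.

Now to move away from the bare electronic energy. Next comes a barrier of 21.9 kcal/mol in electronic energy with zero-point energy above the separated molecules at ωB97M-V/def2-TZVP//B3LYP-D3(BJ)/def2-SVP in the gas phase. After that stands a barrier of 22.0 kcal/mol in enthalpy above the separated molecules at ωB97M-V/def2-TZVP//B3LYP-D3(BJ)/def2-SVP in the gas phase.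

The quantity that enters a rate constant comes next: what it costs, heat and disorder included, to bring the reactants to the saddle point. The harmonic treatment gives a barrier of 32.6 kcal/mol in free energy (harmonic, 1 atm) above the separated molecules at ωB97M-V/def2-TZVP//B3LYP-D3(BJ)/def2-SVP in the gas phase. Handling the low modes separately brings a barrier of 34.9 kcal/mol in free energy (low modes after Grimme, 1 atm) above the separated molecules at ωB97M-V/def2-TZVP//B3LYP-D3(BJ)/def2-SVP in the gas phase. With the other standard state, the harmonic treatment comes to a barrier of 30.7 kcal/mol in free energy (harmonic, 1 M) above the separated molecules at ωB97M-V/def2-TZVP//B3LYP-D3(BJ)/def2-SVP in the gas phase. The same standard state with the low modes handled separately comes to a barrier of 33.0 kcal/mol in free energy (low modes after Grimme, 1 M) above the separated molecules at ωB97M-V/def2-TZVP//B3LYP-D3(BJ)/def2-SVP in the gas phase.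

Now the level of theory, with the geometries left alone. Level after level on the same structures (the saddle point and the minima on both sides, from B3LYP-D3(BJ)/def2-SVP), the barrier in electronic energy above the separated molecules in the gas phase reads 12.1 kcal/mol at B3LYP-D3(BJ)/def2-SVP, 14.8 kcal/mol at B3LYP/6-31G(d), 13.7 kcal/mol at B3LYP-D3(BJ)/def2-TZVP, 21.9 kcal/mol at ωB97X-D/def2-TZVP and 22.1 kcal/mol at ωB97M-V/def2-TZVP.

Each shift is measured against the level of the geometries. From B3LYP-D3(BJ)/def2-SVP to B3LYP/6-31G(d)//B3LYP-D3(BJ)/def2-SVP the barrier, counted from the separated molecules, rises by 2.7 kcal/mol; both barriers are in electronic energy in the gas phase. From B3LYP-D3(BJ)/def2-SVP to B3LYP-D3(BJ)/def2-TZVP//B3LYP-D3(BJ)/def2-SVP the barrier, counted from the separated molecules, rises by 1.6 kcal/mol; both barriers are in electronic energy in the gas phase. From B3LYP-D3(BJ)/def2-SVP to ωB97X-D/def2-TZVP//B3LYP-D3(BJ)/def2-SVP the barrier, counted from the separated molecules, rises by 9.8 kcal/mol; both barriers are in electronic energy in the gas phase.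

Last, where the step leads. The step has a reaction energy of -27.2 kcal/mol in electronic energy between the minima at the two ends of the path at ωB97M-V/def2-TZVP//B3LYP-D3(BJ)/def2-SVP in the gas phase. The same step also has a reaction energy of -29.5 kcal/mol in electronic energy between the minima at the two ends of the path at B3LYP-D3(BJ)/def2-SVP in the gas phase. The two sides have a reaction energy of -21.4 kcal/mol in electronic energy between the separate, relaxed molecules of the two sides at ωB97M-V/def2-TZVP//B3LYP-D3(BJ)/def2-SVP in the gas phase. The blind forecast of -28.0 kcal/mol for the reaction energy in electronic energy between the separate, relaxed molecules of the two sides at ωB97M-V/def2-TZVP//B3LYP-D3(BJ)/def2-SVP in the gas phase turned out 6.6 kcal/mol too low.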